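`Br[C:1]#[N+:8][O-:7].C[C:3](C)=[CH:5]c1cccnc1`

Five atoms make up the ring in which the bonds change at the saddle point, C1, N8, O7, C3 and C5, in the reaction drawn as `Br[C:1]#[N+:8][O-:7].C[C:3](C)=[CH:5]c1cccnc1>>C[C:3]1(C)[O:7][N:8]=[C:1](Br)[C@H:5]1c1cccnc1`. In the molecule `[O-:7][N+:8]#[C:1]Br`, C1 carries the bromine and is triply bonded to N8, and N8 carries O7; N8 bears the positive formal charge and O7 the negative one. In the molecule `C[C:3](C)=[CH:5]c1cccnc1`, C3 carries two methyl groups and is double-bonded to C5, and C5 carries a hydrogen and the pyridine ring. C1-C5 forms, O7-C3 forms, C1-N8 drops to a double bond, and C5-C3 drops to a single bond. In the product `C[C:3]1(C)[O:7][N:8]=[C:1](Br)[C@H:5]1c1cccnc1`, the bromine stays on C1, the two methyl groups stay on C3 and the pyridine ring stays on C5. The step drawn here, read from left to right, is a 1,3-dipolar cycloaddition of a nitrile oxide to an alkene.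

The saddle point and the minima on both sides were optimised at B3LYP-D3(BJ)/def2-SVP, and each further level in this discussion is a single point on those geometries. Two questions stay open. How high is the barrier at the level of the geometries, and what is the reaction energy there? And what does each further level give for these two quantities on this set of structures?

The level is B3LYP-D3(BJ)/def2-SVP in the gas phase, the energies are given in electronic energy and a barrier is counted from the separated molecules, unless something else is named. For this step the calculation finds a 4.8 kcal/mol barrier at B3LYP-D3(BJ)/def2-SVP in the gas phase, in electronic energy, above the separated molecules. For the two sides it computes a reaction energy of -51.9 kcal/mol at B3LYP-D3(BJ)/def2-SVP in the gas phase, in electronic energy, between the separate, relaxed molecules of the two sides.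

The single points start with the level whose name begins like that of the geometries' level. This single point yields a 12.0 kcal/mol barrier at B3LYP/6-31G(d)//B3LYP-D3(BJ)/def2-SVP in the gas phase, in electronic energy, above the separated molecules. Between the two sides it yields a reaction energy of -47.9 kcal/mol at B3LYP/6-31G(d)//B3LYP-D3(BJ)/def2-SVP in the gas phase, in electronic energy, between the separate, relaxed molecules of the two sides. With B3LYP-D3(BJ)/def2-SVP as the reference, B3LYP/6-31G(d)//B3LYP-D3(BJ)/def2-SVP gives a barrier, counted from the separated molecules, that is 7.2 kcal/mol higher, in electronic energy in the gas phase.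

Two further levels remain, taken here with the one that keeps the basis set of the geometries' level at the head. Its single point comes to a 9.6 kcal/mol barrier at ωB97X-D/def2-SVP//B3LYP-D3(BJ)/def2-SVP in the gas phase, in electronic energy, above the separated molecules. For the two sides the calculation has a reaction energy of -58.1 kcal/mol at ωB97X-D/def2-SVP//B3LYP-D3(BJ)/def2-SVP in the gas phase, in electronic energy, between the separate, relaxed molecules of the two sides. With B3LYP-D3(BJ)/def2-SVP as the reference, ωB97X-D/def2-SVP//B3LYP-D3(BJ)/def2-SVP gives a barrier, counted from the separated molecules, that is 4.8 kcal/mol higher, in electronic energy in the gas phase.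

The remaining single point, on a different basis set, comes to a 9.7 kcal/mol barrier at ωB97M-V/def2-TZVP//B3LYP-D3(BJ)/def2-SVP in the gas phase, in electronic energy, above the separated molecules. The two sides stand at a reaction energy of -60.4 kcal/mol at ωB97M-V/def2-TZVP//B3LYP-D3(BJ)/def2-SVP in the gas phase, in electronic energy, between the separate, relaxed molecules of the two sides. With B3LYP-D3(BJ)/def2-SVP as the reference, ωB97M-V/def2-TZVP//B3LYP-D3(BJ)/def2-SVP gives a barrier, counted from the separated molecules, that is 4.9 kcal/mol higher, in electronic energy in the gas phase.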